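`O=c1o[c:1](C(F)(F)F)[cH:2][cH:8][cH:5]1.CS[C:6]#[CH:4]>>CS[C:6]1=[CH:4][C@@:1]2(C(F)(F)F)OC(=O)[C@@H:5]1[CH:8]=[CH:2]2`

`O=c1o[c:1](C(F)(F)F)[cH:2][cH:8][cH:5]1.FC(F)(F)[C:6]#[CH:4]>>O=C1O[C@:1]2(C(F)(F)F)[CH:2]=[CH:8][C@H:5]1[C:6](C(F)(F)F)=[CH:4]2`

Taken from left to right as drawn, the one reaction is a Diels-Alder reaction of a 2-pyrone with an alkyne and so is the other.

The methylthio member and the trifluoromethyl member differ in one group, the one on C6: a methylthio group in the methylthio member, a trifluoromethyl group in the trifluoromethyl member. The left-hand side of each reaction holds two molecules. One is the same pyrone, a six-membered ring of five carbons and one oxygen, with a carbonyl group between the ring oxygen and C5 and a trifluoromethyl group on C1, which is joined to the ring oxygen. The other is a terminal alkyne, with the varied group on C6 and a hydrogen on C4. The right-hand side holds one molecule, a bicyclic lactone. In both reactions, the right-hand side has two bonds that the left-hand side lacks: C5-C6 and C1-C4 form. No bond breaks outright. C6-C4, a triple bond on the left-hand side, is a double bond on the right-hand side. C8-C2 rises to a double bond, while C5-C8 and C2-C1 each drop to a single bond. The atoms C1, C2, C8, C5, C6 and C4 now make up a six-membered carbon ring, and the ring oxygen and carbonyl carbon bridge C1 and C5. On the left-hand side, the varied group sits on C6, an alkyne carbon whose bonds change. On the right-hand side, it sits on the same atom, now bonded to C5 and doubly bonded to C4.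

Only the level changes; the reaction energies stay electronic and in the gas phase; structures are not part of the comparison: reactants and products are those optimised at B3LYP-D3(BJ)/def2-SVP for both levels; reaction energies are ranked with their signs, the more negative being the lower, and not ranked at 1.0 kcal/mol or less apart; right-hand side less left-hand side, taken between the separate, relaxed molecules of the two sides: that is either member's reaction energy. The methylthio member's reaction energy at B3LYP-D3(BJ)/def2-SVP amounts to -42.7 kcal/mol, the trifluoromethyl member's to -45.1 kcal/mol: the trifluoromethyl member is lower in reaction energy by 2.4 kcal/mol. The methylthio member has a reaction energy of -35.4 kcal/mol at B3LYP-D3(BJ)/def2-TZVP, the trifluoromethyl member one of -37.2 kcal/mol; the two differ by 1.8 kcal/mol, with the trifluoromethyl member the lower. Subtracting the methylthio member's reaction energy from the trifluoromethyl member's gives the energy of a formal exchange: the trifluoromethyl member's reaction forwards, the methylthio member's backwards. Between B3LYP-D3(BJ)/def2-SVP and B3LYP-D3(BJ)/def2-TZVP the shifts in reaction energy are +7.3 kcal/mol for the methylthio member, +7.9 kcal/mol for the trifluoromethyl member; that takes the difference from -2.4 kcal/mol to -1.8 kcal/mol: a change of 0.6 kcal/mol. Within the class (533 counted pairs from 315 reactions), signs aside, the median is 7.0 kcal/mol for a reaction energy's shift and 0.5 kcal/mol for a difference's change, and 1.0 kcal/mol bounds the change in eight pairs out of ten; a lower member can be named at B3LYP-D3(BJ)/def2-SVP in 414 pairs: at B3LYP-D3(BJ)/def2-TZVP the same member is lower in 377, the other in none, and the call is too close in 37; this pair was itself counted. Looking ahead to the next pair of this class, the difference at B3LYP-D3(BJ)/def2-SVP is kept as the estimate at B3LYP-D3(BJ)/def2-TZVP, with 1.0 kcal/mol either way covering eight cases out of ten; of the 414 ranked pairs the ranking survives in 377; single reaction energies are shifted at least twice as much, 7.0 kcal/mol against 0.5 kcal/mol in the median; the 1.0 kcal/mol reflects how the differences scatter, not how accurate either level is. This pair's own difference changes by 0.6 kcal/mol between the two settings, within the rule's 1.0 kcal/mol; at B3LYP-D3(BJ)/def2-SVP as at B3LYP-D3(BJ)/def2-TZVP, the lower reaction energy belongs to the trifluoromethyl member.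

How often such an estimate holds was counted on some computed cases of the class; for further cases it may hold less often.

B3LYP-D3(BJ)/def2-TZVP puts the reaction energies too high: on the same geometries ωB97M-V/def2-TZVP gives -44.8 kcal/mol for the methylthio member and -47.4 kcal/mol for the trifluoromethyl member.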